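The chloro member `[O:1]=[C:4]1[CH:8]=[C:7](Cl)[O:6][C:10]1=[O:5]` and the trimethylsilyl member `C[Si](C)(C)[C:7]1=[CH:8][C:4](=[O:1])[C:10](=[O:5])[O:6]1` carry different atoms on one and the same ring position, and they pose the question of this discussion: what does the group on C7 do to the loss of carbon monoxide? Both are five-membered rings built from C7, C8, C4, C10 and O6, with O1 on C4 and O5 on C10. Written for the chloro member, the step is `Cl[C:7]1=[CH:8][C:4](=[O:1])[C:10](=[O:5])[O:6]1>>Cl[C:7]([CH:8]=[C:4]=[O:1])=[O:6].[C-:10]#[O+:5]`. All four members share it. O6-C10 and C10-C4 break, C10 departs with O5 as carbon monoxide, and the ring opens to a chain. Along the way O6-C7 rises to a double bond, C4-C8 rises to a double bond, C8-C7 drops to a single bond, and C10-O5 rises to a triple bond. In the trimethylsilyl case the chain is `C[Si](C)(C)[C:7](=[O:6])[CH:8]=[C:4]=[O:1]`, where C7 carries O6 as a carbonyl oxygen and C4 stands between C8 and O1 with two double bonds.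

What differs sits on C7 alone. C7 and C10 stand apart: O6 lies between them on one side, C8 and C4 on the other. As drawn, the members fall into three kinds. The chloro member has a chlorine atom on C7 and the trimethylsilyl member a silicon atom, while the phenyl member `O=C1C=C(c2ccccc2)OC1=O` and the 4-methoxyphenyl member `COc1ccc(C2=CC(=O)C(=O)O2)cc1` both have a carbon of a benzene ring there, the second with a methoxy group on the ring atom opposite that attachment.

How high is the climb in each kind? For the energies that answer this, the level is ωB97M-V/def2-TZVP//B3LYP-D3(BJ)/def2-SVP in the gas phase and the energies are given in electronic energy, unless something else is named; a barrier is counted from the reactant at its lowest located minimum. In the calculation, in rising order of the barrier in electronic energy above the reactant at its lowest located minimum at ωB97M-V/def2-TZVP//B3LYP-D3(BJ)/def2-SVP in the gas phase: the chloro member, 18.4 kcal/mol; the phenyl member, 28.3 kcal/mol, and the 4-methoxyphenyl member, 28.7 kcal/mol, about the same; the trimethylsilyl member, 31.2 kcal/mol. The four values cover a range of 12.8 kcal/mol between the lowest and the highest value of the barrier in electronic energy above the reactant at its lowest located minimum at ωB97M-V/def2-TZVP//B3LYP-D3(BJ)/def2-SVP in the gas phase in the series. A second figure for the spread is a range of 12.1 kcal/mol between the lowest and the highest value of the barrier in electronic energy above the reactant at its lowest located minimum at B3LYP-D3(BJ)/def2-SVP in the gas phase in the series.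

The next questions concern the transition state itself. Bond orders are Wiberg bond orders in the IAO basis and charges are IAO charges, at B3LYP-D3(BJ)/def2-SVP. Where on the path does it stand? The transition state is late in all four members. How far apart are C10 and C4 at that point, and how far has each breaking bond come? In rising order of the length of C10-C4 at the transition state: the chloro member, 1.91 Å; the phenyl member, 2.08 Å, and the 4-methoxyphenyl member, 2.10 Å, and the trimethylsilyl member, 2.10 Å, about the same. In terms of bond order, in rising order of the share of its change in bond order that C10-C4 has made at the transition state: the chloro member, 44%; the phenyl member, 60%, and the trimethylsilyl member, 60%, and the 4-methoxyphenyl member, 61%, about the same. The other breaking bond is O6-C10. In the chloro member, O6-C10 stands at 80% of its change in bond order at the transition state of the chloro member, and at the transition state of the chloro member, C10-C4 is less advanced than O6-C10. In the phenyl member, O6-C10 stands at 75% of its change in bond order at the transition state of the phenyl member, and at the transition state of the phenyl member, C10-C4 is less advanced than O6-C10. For the remaining two, O6-C10 stands at 74% of its change in bond order at the transition state of the trimethylsilyl member, and O6-C10 stands at 75% of its change in bond order at the transition state of the 4-methoxyphenyl member.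

What charge does the departing carbon carry? In rising order of the charge on C10 at the transition state: the 4-methoxyphenyl member, 0.26 e, and the trimethylsilyl member, 0.26 e, and the phenyl member, 0.27 e, about the same; the chloro member, 0.34 e. On the atoms it leaves behind, the chloro member has -0.38 e on O6 at the transition state of the chloro member and 0.40 e on C4. The trimethylsilyl member has -0.40 e on O6 at the transition state of the trimethylsilyl member and 0.43 e on C4.

One quantity remains, the energy of the two products against the ring. In rising order of the reaction energy in electronic energy between the separate, relaxed molecules of the two sides at ωB97M-V/def2-TZVP//B3LYP-D3(BJ)/def2-SVP in the gas phase: the chloro member, 1.8 kcal/mol; the phenyl member, 14.5 kcal/mol, and the 4-methoxyphenyl member, 15.1 kcal/mol, about the same; the trimethylsilyl member, 18.0 kcal/mol. Does the reaction energy go along with the barrier here? Among the four members, in every pair that differs in both, the lower barrier in electronic energy above the reactant at its lowest located minimum at ωB97M-V/def2-TZVP//B3LYP-D3(BJ)/def2-SVP in the gas phase goes with the lower reaction energy between the separate, relaxed molecules of the two sides.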